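What do people mean by "the barrier" of this step, and how high is it?

Start with the drawing, `[N-:5]=[N+:8]=[O:4].c1coc([C:1]#[CH:7])n1>>c1coc(-[c:1]2[n:5][n:8][o:4][cH:7]2)n1`, and read the groups off it. C1 carries the oxazole ring, attached through the ring carbon that lies between the ring oxygen and the ring nitrogen, while C7 carries a hydrogen. In the other partner, N5 is the end nitrogen, N8 the central nitrogen and O4 the oxygen end. N5-C1 and O4-C7 are the two new bonds, and they close a ring of five atoms.

As drawn, from left to right, this step is a 1,3-dipolar cycloaddition of nitrous oxide to an alkyne.

Before any number, let us go through what a forecaster working blind from the structures expected. From the structures one would expect nitrous oxide to be a reluctant partner. The forecaster reasoned that bending its linear chain toward the cyclic transition state would cost a good deal of distortion energy. It reasoned that the alkyne would have to bend as well. The forecaster argued that the frontier orbitals of the dipole would be poorly matched with the alkyne. The forecaster judged that the oxazole ring should help only a little. For the overall energy, the forecaster reasoned that the new bonds should outweigh the pi bonding given up. It argued that the weak ring with its adjacent nitrogen and oxygen should count against the product. The forecaster concluded that the balance should still favour the product.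

Now we can put a figure on the climb. Here the level is ωB97M-V/def2-TZVP//B3LYP-D3(BJ)/def2-SVP in the gas phase, energies are told in electronic energy and a barrier is measured from the separated molecules, save where something else is named. For this step the calculation gives a barrier that comes to 28.8 kcal/mol above the separated molecules, in electronic energy at ωB97M-V/def2-TZVP//B3LYP-D3(BJ)/def2-SVP in the gas phase. The blind forecast of 31.0 kcal/mol for the barrier in electronic energy above the separated molecules at ωB97M-V/def2-TZVP//B3LYP-D3(BJ)/def2-SVP in the gas phase came out 2.2 kcal/mol too high.

Your question has a first answer here, in the starting point. The two partners can be counted as separated molecules, or as the complex that they form on the way in. Counted from that complex, the same saddle point has a barrier that comes to 31.3 kcal/mol above the complex of the two partners, in electronic energy at ωB97M-V/def2-TZVP//B3LYP-D3(BJ)/def2-SVP in the gas phase.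

The second choice is the method used for the energy. The geometries stay as they are, and only the energy evaluation changes. With the saddle point and the minima on both sides kept as optimised at B3LYP-D3(BJ)/def2-SVP, the barrier in electronic energy above the separated molecules in the gas phase comes to 24.0 kcal/mol at B3LYP-D3(BJ)/def2-SVP, 26.6 kcal/mol at PBE0-D3(BJ)/def2-TZVP, 31.9 kcal/mol at ωB97X-D/def2-TZVP and 28.8 kcal/mol at ωB97M-V/def2-TZVP. Now take the shifts one at a time. In electronic energy in the gas phase, the change from B3LYP-D3(BJ)/def2-SVP to PBE0-D3(BJ)/def2-TZVP//B3LYP-D3(BJ)/def2-SVP raises the barrier, counted from the separated molecules, by 2.6 kcal/mol. Turning to the next functional, in electronic energy in the gas phase, the change from B3LYP-D3(BJ)/def2-SVP to ωB97X-D/def2-TZVP//B3LYP-D3(BJ)/def2-SVP raises the barrier, counted from the separated molecules, by 7.9 kcal/mol.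

Finally, let us see where the step leads. The step ends with a reaction energy of -44.6 kcal/mol between the minima at the two ends of the path, in electronic energy at ωB97M-V/def2-TZVP//B3LYP-D3(BJ)/def2-SVP in the gas phase. The calculation also reports a reaction energy of -42.5 kcal/mol between the minima at the two ends of the path, in electronic energy at B3LYP-D3(BJ)/def2-SVP in the gas phase. It also has a reaction energy of -47.1 kcal/mol between the separate, relaxed molecules of the two sides, in electronic energy at ωB97M-V/def2-TZVP//B3LYP-D3(BJ)/def2-SVP in the gas phase. The blind forecast of -19.0 kcal/mol for the reaction energy in electronic energy between the separate, relaxed molecules of the two sides at ωB97M-V/def2-TZVP//B3LYP-D3(BJ)/def2-SVP in the gas phase came out 28.1 kcal/mol too high.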